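On seeing `C=[N:4][CH:8](N)/[C:5](N)=[N:7]\C` and `C=[N:4][C:5]1(N)[N:7](C)[CH:8]1N`, the forecaster pictured a single skeletal rearrangement. It reasoned that N4 would walk from C8 to the neighbouring C5 while N7 swings over to C8 and closes a small ring. The forecaster argued that the orbitals in such a four-centre array would be poorly aligned for making two sigma bonds and giving up one. The amino groups on C5 and C8 were thought to support positive character at those carbons, but the forecaster judged that they could not remove the intrinsic cost. That cost, in the forecaster's view, would lie in giving up a carbon-nitrogen pi bond and closing an aziridine ring. A considerable barrier was therefore expected, of the kind that the forecaster thought typical for a heteroatom shift tied to ring closure. The forecaster assumed that the step would cost energy overall, and it reasoned that the transition state should then look like the product. The new bond from C5 to N4 was accordingly expected to be advanced in its formation, and the old bond from C8 to N4 was expected to be stretched beyond a normal single-bond length. The forecaster concluded that the saddle point would be late.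

The drawn structures fix the bookkeeping. C5-N4 forms, C8-N7 forms, and C8-N4 breaks. The product holds a three-membered ring of C5, N7 and C8, with the methyl group still on N7 and one amino group on each ring carbon. At the transition state the reacting atoms C5, N4, C8 and N7 make up a ring of four atoms.

The geometry comes before any energy. For the migrating nitrogen and its new partner, the optimised saddle point has a C5-N4 distance of 1.68 Å at the transition state, against a C5-N4 distance of 1.44 Å at the product end of the path. The blind forecast of 1.85 Å for C5-N4 at the transition state is 0.17 Å longer than the calculated value. The bond that N4 leaves starts from a C8-N4 distance of 1.47 Å at the reactant end of the path, and the calculation finds a C8-N4 distance of 2.34 Å at the transition state. On this second length, the forecast of 2.05 Å for C8-N4 is 0.29 Å shorter than the calculated value. The ring-closing contact completes the set, and C8-N7 at the transition state, 2.47 Å, is longer than C8-N4, 2.34 Å.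

How far each bond has come is a matter of bond orders; charges are IAO charges and bond orders are Wiberg bond orders in the IAO basis, at B3LYP-D3(BJ)/def2-SVP. In these terms C8-N4 has covered 85% of the way to its product bond order at the transition state, and C5-N4 has covered 62% of the way to its product bond order. For the ring closure, C8-N7 has covered 5% of the way to its product bond order. The three forming and breaking bonds have made 51% of their change in bond order on average. Regarding the place of the saddle point on the path, the blind forecast that the transition state would be late does not hold: the saddle point is central.

What remains is the height of the climb. As a convention, energies are given in electronic energy at ωB97M-V/def2-TZVP//B3LYP-D3(BJ)/def2-SVP in the gas phase, unless something else is named, and a barrier is counted from the minimum at the reactant end of the path. The rearrangement has a barrier in electronic energy above the minimum at the reactant end of the path at ωB97M-V/def2-TZVP//B3LYP-D3(BJ)/def2-SVP in the gas phase that comes to 72.3 kcal/mol. Set against that figure, the blind forecast of 52.0 kcal/mol for the barrier in electronic energy above the minimum at the reactant end of the path at ωB97M-V/def2-TZVP//B3LYP-D3(BJ)/def2-SVP in the gas phase lies 20.3 kcal/mol under the calculated value.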